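`N#Cc1ccc([C:4]2=[CH:5][C@H:6]3O[C@@H:1]2[CH:2]=[CH:7]3)cc1`

Take the structures as drawn, and start with what is attached to the atoms that react. C4 bears a cyanophenyl group, the sole substituent on the whole bicycle. C5, its partner in a carbon-carbon double bond, carries a hydrogen. Next to these stand the two bridgeheads: C1 is bonded to C4, C6 is bonded to C5, each carries a hydrogen, and a single oxygen atom bridges them. C1 and C6 are also joined through the second double bond, C2-C7, where each carbon again carries one hydrogen.

Here is the reaction: `N#Cc1ccc([C:4]2=[CH:5][C@H:6]3O[C@@H:1]2[CH:2]=[CH:7]3)cc1>>N#Cc1ccc(-[c:4]2[cH:5][cH:6]o[cH:1]2)cc1.[CH:7]#[CH:2]`.

What stands on the right? A furan with the cyanophenyl group on C4, and acetylene, made of C2 and C7. Which bonds must go? C6-C7 breaks and C1-C2 breaks, and these are the two links that tie the C2-C7 unit to the bicycle. What becomes of that unit? C2-C7 is a double bond on the left and a triple bond on the right.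

And the rest of the skeleton? Look at the ring made of C1, C4, C5, C6 and the oxygen: this five-membered ring is already there in the reactant, and it becomes the furan. Its oxygen stays bonded to C1 and C6 on both sides of the arrow. Inside that ring, C5-C4 drops to a single bond, while C6-C5 rises to a double bond and C4-C1 rises to a double bond. Every hydrogen stays on its carbon, and no bond of the phenyl ring or the cyano group changes.

So how high is the saddle point of this one step?

No structure was relaxed in a solvent: each number there rests on single points at the gas-phase geometries and is set against the gas phase; energies are electronic, at B3LYP-D3(BJ)/def2-SVP, the barrier counted from the minimum at the reactant end of the path; 0.5 kcal/mol or less counts as about the same. The calculation finds a barrier of 36.8 kcal/mol in the gas phase. Acetonitrile leaves the barrier unchanged to the tenth of a kcal/mol in the conductor-like model and raises it by 1.2 kcal/mol in SMD: the first counts as about the same as in the gas phase. Toluene leaves the barrier unchanged to the tenth of a kcal/mol in the conductor-like model and raises it by 1.6 kcal/mol in SMD: the first counts as about the same as in the gas phase. Between the two solvents in the conductor-like model the barrier differs by 0.0 kcal/mol, which counts as about the same. By charge is meant the IAO charge. The labelled atoms are C1, C2, C4, C5, C6 and C7, the carbons of the bicycle as drawn: at them C6-C7 and C1-C2 break, C6-C5 and C4-C1 rise to double bonds, C5-C4 drops to a single bond, and C2-C7 rises to a triple bond. The labelled atoms bear 0.12 e more charge, whatever its sign, at the transition state than at the reactant end of the path. In every 100 steps computed alike whose labelled atoms bear over 0.10 e more charge, signs aside, at the transition state, acetonitrile in the conductor-like model lowers the barrier in 62, raises it in 17 and leaves it about the same in 21: this step belongs to the 21 with about the same barrier; in SMD acetonitrile raises this step's barrier.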